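How high is the barrier of `C[Si](C)(C)[N:4]=[N+:7]=[N-:1].FC(F)(F)C[C:9]#[CH:5]>>C[Si](C)(C)[n:4]1[n:7][n:1][c:9](CC(F)(F)F)[cH:5]1`, and how far does that number differ from one level of theory to another?

Let us start with the bonds as drawn. N4-C5 and N1-C9 have to be made. N4 carries the trimethylsilyl group, and C5 is the alkyne carbon with the hydrogen. N1 is the free end of the azide, and C9 is the alkyne carbon with the methylene and its trifluoromethyl group. In the drawing, no bond breaks outright. The new ring of the product holds N4, N7, N1, C9 and C5, five atoms in all. As drawn, from left to right, this step is a 1,3-dipolar cycloaddition of an azide to an alkyne.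

The calculation locates a saddle point for this step, and there the reacting atoms form a ring of five atoms. That saddle point and the minima on both sides were optimised at B3LYP-D3(BJ)/def2-SVP, and each other level is a single point on those geometries. Two questions are open now. How high does the saddle point stand above the two separated molecules? And what do the other levels give on those geometries?

The level is B3LYP-D3(BJ)/def2-SVP in the gas phase, the energies are given in electronic energy and a barrier is counted from the separated molecules, unless something else is named. The calculation gives the step a barrier that comes to 15.3 kcal/mol in electronic energy above the separated molecules at B3LYP-D3(BJ)/def2-SVP in the gas phase. The first single point leaves off the dispersion term and has a barrier that comes to 21.1 kcal/mol in electronic energy above the separated molecules at B3LYP/def2-SVP//B3LYP-D3(BJ)/def2-SVP in the gas phase. A change of basis set alone brings a barrier that comes to 18.9 kcal/mol in electronic energy above the separated molecules at B3LYP-D3(BJ)/def2-TZVP//B3LYP-D3(BJ)/def2-SVP in the gas phase. A change of functional on that basis set brings a barrier that comes to 18.1 kcal/mol in electronic energy above the separated molecules at PBE0-D3(BJ)/def2-TZVP//B3LYP-D3(BJ)/def2-SVP in the gas phase. The last level changes both functional and basis set and has a barrier that comes to 20.2 kcal/mol in electronic energy above the separated molecules at ωB97X-D/6-311+G(d,p)//B3LYP-D3(BJ)/def2-SVP in the gas phase.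

What lies at the other end of the path, at `C[Si](C)(C)n1cc(CC(F)(F)F)nn1`? The step comes with a -70.2 kcal/mol reaction energy in electronic energy between the separate, relaxed molecules of the two sides at B3LYP-D3(BJ)/def2-SVP in the gas phase. Then come a -63.8 kcal/mol reaction energy in electronic energy between the separate, relaxed molecules of the two sides at B3LYP/def2-SVP//B3LYP-D3(BJ)/def2-SVP in the gas phase and a -61.6 kcal/mol reaction energy in electronic energy between the separate, relaxed molecules of the two sides at B3LYP-D3(BJ)/def2-TZVP//B3LYP-D3(BJ)/def2-SVP in the gas phase. The remaining two single points have a -72.0 kcal/mol reaction energy in electronic energy between the separate, relaxed molecules of the two sides at PBE0-D3(BJ)/def2-TZVP//B3LYP-D3(BJ)/def2-SVP in the gas phase and a -71.7 kcal/mol reaction energy in electronic energy between the separate, relaxed molecules of the two sides at ωB97X-D/6-311+G(d,p)//B3LYP-D3(BJ)/def2-SVP in the gas phase.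

Now for the shifts against the geometry's own level, taken in the same order. Start with the dispersion term: at B3LYP-D3(BJ)/def2-SVP, in electronic energy, the D3(BJ) dispersion term lowers the barrier, counted from the separated molecules, by 5.8 kcal/mol. For the basis set, going from B3LYP-D3(BJ)/def2-SVP to B3LYP-D3(BJ)/def2-TZVP//B3LYP-D3(BJ)/def2-SVP, in electronic energy in the gas phase, raises the barrier, counted from the separated molecules, by 3.6 kcal/mol. Next, going from B3LYP-D3(BJ)/def2-SVP to PBE0-D3(BJ)/def2-TZVP//B3LYP-D3(BJ)/def2-SVP, in electronic energy in the gas phase, raises the barrier, counted from the separated molecules, by 2.8 kcal/mol. Finally, going from B3LYP-D3(BJ)/def2-SVP to ωB97X-D/6-311+G(d,p)//B3LYP-D3(BJ)/def2-SVP, in electronic energy in the gas phase, raises the barrier, counted from the separated molecules, by 4.9 kcal/mol.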